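`Fc1cc(F)cc([C:8]2=[CH:10][CH2:6][CH:3]=[CH:1][CH2:9]2)c1`

Read as drawn, the six-membered carbon ring of the reactant holds two methylene carbons, C6 and C9, with two ring atoms between them on either side, and each bears two hydrogens and no other group. One substituent sits on this ring: an aryl group on C8, a benzene ring with two fluorine atoms, each meta to the carbon joined to C8. C8 is bonded directly to C9 and carries the aryl group at one end of the C10-C8 double bond; C10, at the other end, bears one hydrogen and is bonded to C6. The other double bond, C1-C3, bears one hydrogen at each end, with C3 bonded to C6 and C1 bonded to C9. The reaction as drawn is `Fc1cc(F)cc([C:8]2=[CH:10][CH2:6][CH:3]=[CH:1][CH2:9]2)c1>>Fc1cc(F)cc(-[c:8]2[cH:10][cH:6][cH:3][cH:1][cH:9]2)c1.[H][H]`. As drawn, from left to right, this step is a loss of dihydrogen from a cyclohexa-1,4-diene to an arene. The two hydrogens that react are H6 on C6 and H9 on C9. H6-C6 breaks, C9-H9 breaks, and the new bond H6-H9 forms, and these two atoms leave as `[H][H]`. Within the ring, C6-C10, C6-C3, C8-C9 and C9-C1, all single as drawn in the reactant, gain double-bond character, while C10-C8 and C1-C3, double as drawn, lose part of theirs. What is new in the product `Fc1cc(F)cc(-[c:8]2[cH:10][cH:6][cH:3][cH:1][cH:9]2)c1` is a benzene ring in place of the diene ring, joined at C8 to the fluorinated aryl group, with C6 and C9 now bearing one hydrogen each. Gas phase, electronic energies, barriers from the reactant at its lowest located minimum; the geometries come from B3LYP-D3(BJ)/def2-SVP. 50.4 kcal/mol at M06-2X/def2-TZVP, 49.6 kcal/mol at ωB97M-V/def2-TZVP: this step's barrier moves by -0.8 kcal/mol between the two. Over 73 steps of the class, computed alike, that change has a median of -0.7 kcal/mol; its middle eight tenths run from -0.9 kcal/mol to -0.4 kcal/mol: this step lies inside that span. What to allow for on a next step of this class computed alike: 0.3 kcal/mol around the barrier at M06-2X/def2-TZVP with the class's median added, as in eight of ten or more of these steps. For this step too the sum came within the allowance: 49.7 kcal/mol, 0.1 kcal/mol from its barrier at ωB97M-V/def2-TZVP.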